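`C[CH:7]=[N+:2]=[N-:9].C[C:5]#[C:1]c1ncco1`

Let us start with what has to change on the board. Two new bonds have to form, C7-C5 and N9-C1, and no bond breaks outright. C7-N2 drops to a single bond, and C5-C1 drops from a triple to a double bond. Now the reaction as drawn: `C[CH:7]=[N+:2]=[N-:9].C[C:5]#[C:1]c1ncco1>>C[C@@H:7]1[N:2]=[N:9][C:1](c2ncco2)=[C:5]1C`.

Let us read the atoms off it. In `C[CH:7]=[N+:2]=[N-:9]` the chain runs from C7, which carries a methyl group and one hydrogen, through the central nitrogen N2 to the terminal nitrogen N9. N2 bears the formal positive charge and N9 the formal negative charge. In `C[C:5]#[C:1]c1ncco1` the triple bond joins C5, which carries a methyl group, to C1, which carries a five-membered ring with one nitrogen and one oxygen in it. That ring stands unchanged on both sides of the arrow. C7 ends up bonded to C5, N9 ends up bonded to C1, and N2 stays bonded to both C7 and N9. The drawn product `CC1=C(c2ncco2)N=N[C@H]1C` holds a new five-membered ring, with two adjacent nitrogen atoms and one carbon-carbon double bond.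

The step drawn here, read from left to right, is a 1,3-dipolar cycloaddition of a diazo compound to an alkyne.

We need common ground for the numbers as we walk the path. The setting, unless another is named: electronic energy, B3LYP-D3(BJ)/def2-SVP, the gas phase; a barrier is measured from the complex of the two partners. The bond orders are of Wiberg's kind, in the IAO basis.

The atoms to watch are the pairs C7 with C5 and N9 with C1. At 26% of the stretch of the path in which the bonds change the electronic energy at B3LYP-D3(BJ)/def2-SVP in the gas phase is 18.3 kcal/mol above the complex of the two partners, with C7-C5 at 2.26 Å (bond order 0.27), N9-C1 at 2.47 Å (0.17).

How high is the saddle point on this path? The calculation finds a barrier of 18.5 kcal/mol above the complex of the two partners, in electronic energy at B3LYP-D3(BJ)/def2-SVP in the gas phase. Beside it stands a barrier of 19.4 kcal/mol above the complex of the two partners, in electronic energy at ωB97M-V/def2-TZVP//B3LYP-D3(BJ)/def2-SVP in the gas phase.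

Where on the path does the transition state lie? The transition state comes at 29% of the stretch of the path in which the bonds change. How far have the two forming bonds moved there? The two forming bonds have made 25% of their change in bond order at the transition state, on average: by that measure (under 40% early, over 60% late) it is early; where it lies on the way, in per cent of the stretch, is another measure.

Do C7-C5 and N9-C1 change in step, or does one trail the other? Along the path N9-C1 lags behind C7-C5. C7-C5 is half changed at 40% of the stretch of the path in which the bonds change, and N9-C1 is half changed at 60% of that stretch. Along the path the bonds change in one stage.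

We go back to the same two pairs on the other side of the saddle point, C7 with C5 and N9 with C1. At 75% of the stretch of the path in which the bonds change the electronic energy at B3LYP-D3(BJ)/def2-SVP in the gas phase is 13.9 kcal/mol below the complex of the two partners, with C7-C5 at 1.60 Å (bond order 0.93), N9-C1 at 1.93 Å (0.69). At 75% of that stretch the path is not yet at its end: the energy there lies 36.7 kcal/mol above the minimum at the product end of the path. The step has a reaction energy of -50.6 kcal/mol between the minima at the two ends of the path, in electronic energy at B3LYP-D3(BJ)/def2-SVP in the gas phase.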